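The forecaster could see the two structures, the bonds that change, the level and the medium, but it could see no number of the calculation. The reaction as drawn is `C[C:2]([CH:1]=[CH2:3])=[CH2:4].CC(=O)[C:9]#[C:8]C(F)(F)F>>CC(=O)[C:9]1=[C:8](C(F)(F)F)[CH2:3][CH:1]=[C:2](C)[CH2:4]1`.

As drawn, from left to right, this step is a Diels-Alder reaction with an alkyne as the dienophile.

Turning an acyl group about its bond to the alkyne carbon can give more than one saddle point, and only one of them is given here, so its barrier is not shown to be the lowest; in a check of twelve reactions of ester and ketone alkynes (b3lyp-d3bj with def2-svp, three starts each, one group turned) two or three were found, the next about as high as the lowest on ten.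

Partner A is `[CH2:3]=[CH:1][C:2](=[CH2:4])C`, which bears C1, C2, C3 and C4, and partner B is `CC(=O)[C:9]#[C:8]C(F)(F)F`, which bears C8 and C9. Both C3-C8 and C4-C9 are new bonds, and they close a ring of six carbon atoms. C1-C2 rises to a double bond. C3-C1 drops to a single bond, and C2-C4 drops to a single bond. The triple bond C8-C9 becomes a double bond. The acetyl group stands on C9, the trifluoromethyl group on C8 and the methyl group on C2.

What should the barrier be? The forecaster reasoned that the acetyl and trifluoromethyl groups would make partner B electron-poor. It reasoned that the methyl group would make partner A mildly electron-rich. That polarity match should give a barrier well below that of an unactivated pair.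

Which forming bond should be the shorter? The forecaster reasoned that the methyl group would enrich C4 the most. It reasoned that the acetyl group would polarise the triple bond toward itself and make C8 the more electrophilic alkyne carbon. The trifluoromethyl group on C8 should keep that carbon electrophilic too. The forecaster expected C3-C8 to be the shorter forming bond, and it expected C4-C9 to lag beside the acetyl group.

Where on the path should the saddle point lie? Both forming bonds should stay long relative to a finished single bond. The alkyne should be only beginning to bend, so the transition state should lie early.

How long are the new bonds at the saddle point? The optimised structure has C3-C8 at 2.18 Å at the transition state.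

The forecast of 2.22 Å for C3-C8 proved 0.04 Å too long, which counts as a hit.

The other forming bond has C4-C9 at 2.50 Å.

The forecast of 2.38 Å for C4-C9 proved 0.12 Å too short, which counts as a hit.

The closed ring carries C3-C8 at 1.51 Å at the product end of the path and C4-C9 at 1.51 Å.

What kind of path joins the two ends? The path has a single stage, and its saddle point has a single imaginary frequency of 324i cm-1. C3-C8 makes up 69% of the stretching of the two forming bonds in the imaginary mode, and C4-C9 makes up 31% of the stretching of the two forming bonds in the imaginary mode.

How far have the bonds come at that point? Charges are IAO charges and bond orders are Wiberg bond orders in the IAO basis, at B3LYP-D3(BJ)/def2-SVP. The two new links show a bond order of 0.33 for C3-C8 at the transition state and a bond order of 0.19 for C4-C9. Within partner A the structure carries a bond order of 1.26 for C1-C2, a bond order of 1.56 for C3-C1 and a bond order of 1.61 for C2-C4. Within partner B it carries a bond order of 2.41 for C8-C9. C3-C8 stands at 32% of its change in bond order, and C4-C9 stands at 19% of its change in bond order. The two forming bonds have made 25% of their change in bond order on average.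

The blind forecast that the transition state would be early holds: the saddle point is early.

What does it cost to reach this shape? The level is B3LYP-D3(BJ)/def2-TZVP//B3LYP-D3(BJ)/def2-SVP in the gas phase, the energies are given in electronic energy and a barrier is counted from the separated molecules, unless something else is named. Partner A needs 13.4 kcal/mol of electronic energy to distort partner A into its transition-state shape at B3LYP-D3(BJ)/def2-SVP in the gas phase. Partner B needs 10.9 kcal/mol of electronic energy to distort partner B into its transition-state shape at B3LYP-D3(BJ)/def2-SVP in the gas phase. Against these stands an electronic interaction energy of -17.4 kcal/mol between the two distorted partners at the transition state at B3LYP-D3(BJ)/def2-SVP in the gas phase. The 13.4 kcal/mol of electronic energy to distort partner A, the 10.9 kcal/mol of electronic energy to distort partner B and the electronic interaction energy of -17.4 kcal/mol between them add up to the barrier of 6.9 kcal/mol in electronic energy above the separated molecules at B3LYP-D3(BJ)/def2-SVP in the gas phase.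

How much energy separates the two sides of the step? The calculation arrives at a reaction energy of -63.8 kcal/mol at B3LYP-D3(BJ)/def2-TZVP//B3LYP-D3(BJ)/def2-SVP in the gas phase, in electronic energy, between the separate, relaxed molecules of the two sides.

How high is the climb to the saddle point? The answer is a barrier of 9.8 kcal/mol at B3LYP-D3(BJ)/def2-TZVP//B3LYP-D3(BJ)/def2-SVP in the gas phase, in electronic energy, above the separated molecules.

The blind forecast of 16.0 kcal/mol for the barrier in electronic energy above the separated molecules at B3LYP-D3(BJ)/def2-TZVP//B3LYP-D3(BJ)/def2-SVP in the gas phase proved 6.2 kcal/mol too high.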